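Two bonds have to be made in `C[C:1](=[O:9])[C:3](C1OCCO1)=[C:10]=[O:7].CO[C:6]#[CH:5]>>CO[c:6]1[o:9][c:1](C)[c:3](C2OCCO2)[c:10](=[O:7])[cH:5]1`: O9-C6 and C10-C5. Nothing is cut outright; every other change is a change of bond order between atoms that stay joined.

I start by reading the two partners. On the left stands `C[C:1](=[O:9])[C:3](=[C:10]=[O:7])C1OCCO1`. Its carbon C3 carries three things: the acetyl group through C1, the dioxolane ring through the ring carbon between the two ring oxygens, and the ketene unit, a double bond to C10, which in turn has a double bond to O7. In the acetyl group, C1 has a double bond to O9 and carries a methyl group. The partner is `[CH:5]#[C:6]OC`, methoxyacetylene: C6 bears the methoxy group, C5 bears the hydrogen, and C6-C5 is a triple bond.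

Now lay the atoms out in a row. O9, C1, C3 and C10 make a chain of four atoms, with O9 and C10 as its two ends. The alkyne offers two further atoms, C6 and C5. Join O9 to C6 and C10 to C5, and a six-membered ring closes, running O9, C1, C3, C10, C5, C6. The product `CO[c:6]1[cH:5][c:10](=[O:7])[c:3](C2OCCO2)[c:1](C)[o:9]1` has exactly that connection: the methoxy carbon C6 is bonded to the ring oxygen O9, and C5, with its hydrogen, is bonded to C10.

Then comes the bookkeeping around the ring. O9-C1 drops to a single bond. C1-C3 rises to a double bond. C3-C10 drops to a single bond. C6-C5 goes from a triple bond to a double bond. O7 stays on C10 as a carbonyl oxygen. The methyl group on C1 and the dioxolane ring on C3 stay where they were. All of this belongs to the same step, so one saddle point carries the whole change. How high is that one barrier?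

Each number in a solvent rests on single points at the gas-phase geometries, in electronic energy at B3LYP-D3(BJ)/def2-SVP, and is set against the gas phase; the barrier is counted from the complex of the two partners; up to 0.5 kcal/mol counts as about the same.

The calculation gives this step a barrier of 13.9 kcal/mol in the gas phase.

Acetonitrile raises the barrier by 0.1 kcal/mol in the conductor-like model and raises it by 0.5 kcal/mol in SMD: both count as about the same as in the gas phase.

Toluene raises the barrier by 0.1 kcal/mol in the conductor-like model and raises it by 0.2 kcal/mol in SMD: both count as about the same as in the gas phase.

In the conductor-like model the barrier comes out about the same in acetonitrile and in toluene: 0.0 kcal/mol apart.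

Charges are IAO charges.

The labelled atoms are C1 and O9 of the acetyl group, C3, C10 and O7 of the ketene unit, and C5 and C6 of the alkyne; at them O9-C6 and C10-C5 form, C1-C3 rises to a double bond, O9-C1 and C3-C10 drop to single bonds, C6-C5 goes from a triple bond to a double bond, and C10-O7 is drawn double on both sides.

At the transition state the labelled atoms bear about as much charge, signs aside, as at the reactant end of the path.

Of every 100 steps computed alike whose labelled atoms bear about as much charge, signs aside, at the transition state, acetonitrile in the conductor-like model lowers the barrier in 46, leaves it about the same in 36 and raises it in 18: this step is one of the 36 with about the same barrier; in SMD acetonitrile leaves this step's barrier about the same.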